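`O=[c:1]1[o:9][c:6](-c2ncco2)[n:2][s:7]1>>O=[C:1]=[O:9].c1coc([C:6]#[N+:2][S-:7])n1`

`O=[c:1]1[o:9][c:6](-c2ccc(Cl)cc2)[n:2][s:7]1>>O=[C:1]=[O:9].Clc1ccc([C:6]#[N+:2][S-:7])cc1`

The pair shown is made of two reactions of a single class: from left to right as drawn, a loss of carbon dioxide from a 1,3,4-oxathiazol-2-one to a nitrile sulfide each time.

The oxazol-2-yl member and the 4-chlorophenyl member share everything except one group. Each has a single molecule on the left-hand side, a five-membered heterocycle, and two molecules on the right-hand side, carbon dioxide and a nitrile sulfide. The ring of the left-hand side runs from C1 through O9, C6, N2 and S7 back to C1, and C1 carries a carbonyl oxygen outside the ring. Two ring bonds are gone on the right-hand side: C6-O9 breaks and S7-C1 breaks. No new pair of atoms is joined. C1-O9 rises to a double bond, which gives carbon dioxide with C1 at its centre. C6-N2 is drawn as a triple bond in the open chain of C6, N2 and S7, where N2 bears a formal positive charge and S7 a formal negative charge. The changed group sits on C6, an atom whose bonds change, on both sides of each reaction. In the oxazol-2-yl member it is an oxazole ring joined through the carbon between its nitrogen and its oxygen. In the 4-chlorophenyl member it is a benzene ring joined through one carbon, with chlorine on the ring carbon para to that link.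

Lower means more negative or less positive, and a lower member is named only where the two differ by more than 1.0 kcal/mol; structures are not part of the comparison: reactants and products are the gas-phase ones in both media; either member's reaction energy is a difference between the separate, relaxed molecules of the two sides: right-hand side less left-hand side; the reaction energies compared are electronic ones, from the single level B3LYP-D3(BJ)/def2-SVP. In the gas phase, 12.8 kcal/mol is computed as the reaction energy of the oxazol-2-yl member, 14.8 kcal/mol as that of the 4-chlorophenyl member, so that the oxazol-2-yl member lies 2.0 kcal/mol lower. In a conductor-like polarizable continuum model of acetonitrile the oxazol-2-yl member shows a reaction energy of 13.2 kcal/mol, the 4-chlorophenyl member one of 12.4 kcal/mol; the two differ by 0.8 kcal/mol: too close to call. On paper, the 4-chlorophenyl member's reaction forwards and the oxazol-2-yl member's backwards add up to an exchange, whose energy is the 4-chlorophenyl member's reaction energy less the oxazol-2-yl member's. Between the gas phase and the conductor-like model of acetonitrile the shifts in reaction energy are +0.4 kcal/mol for the oxazol-2-yl member, -2.4 kcal/mol for the 4-chlorophenyl member; with its sign, the difference is +2.0 kcal/mol before and -0.8 kcal/mol after the change, 2.8 kcal/mol apart. For 189 pairs from 157 reactions of the class, a pair's difference changes by a median of 0.3 kcal/mol, against 2.4 kcal/mol for a reaction energy alone, both as sizes; in eight pairs out of ten the change is 0.8 kcal/mol or less; a lower member is named in the gas phase in 50 pairs; in the conductor-like model of acetonitrile that member stays lower in 33, gives way in none, and the call is too close in 17; this pair was itself counted. In the case of one more pair from this class, no correction is applied: the difference in the gas phase is taken over in the conductor-like model of acetonitrile, and eight times out of ten that misses by 0.8 kcal/mol or less; the ranking is kept in 33 of 50 ranked pairs; for a single reaction energy the median shift is 2.4 kcal/mol, two times the difference's 0.3 kcal/mol or more; agreement between the two settings is counted; the accuracy of the continuum model is a separate matter. In this pair the difference changes by 2.8 kcal/mol, outside the rule's 0.8 kcal/mol; the oxazol-2-yl member lies lower in the gas phase, while in the conductor-like model of acetonitrile no lower member can be named.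

How often such an estimate holds was counted on some computed cases of the class; for further cases it may hold less often.

With the geometries unchanged, a better level, ωB97M-V/def2-TZVP, gives gas-phase reaction energies of +22.3 kcal/mol for the oxazol-2-yl member and +22.3 kcal/mol for the 4-chlorophenyl member. By those values the two reaction energies are too close to rank. In acetonitrile, by the same solvent shifts as above, they become +22.7 kcal/mol for the oxazol-2-yl member and +19.9 kcal/mol for the 4-chlorophenyl member, so there the 4-chlorophenyl member has the lower reaction energy.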